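What stands at the reactant end of the path, before any bond has started to change? One neutral molecule, `C[C:7]1=[C:1](c2ccc(C#N)cc2)[N:6](C)[C:9](=[O:2])[C:3]1=O`, with a ring of five atoms: C7, C1, N6, C9 and C3. C7 and C1 share the one carbon-carbon double bond of this ring. C3 and C9 are ring neighbours, and each carries a carbonyl oxygen; the oxygen on C9 is O2.

What does this molecule become? The step as drawn is `C[C:7]1=[C:1](c2ccc(C#N)cc2)[N:6](C)[C:9](=[O:2])[C:3]1=O>>C[C:7](/[C:1](c1ccc(C#N)cc1)=[N:6]/C)=[C:3]=O.[C-:9]#[O+:2]`.

As drawn, from left to right, this step is a loss of carbon monoxide from a pyrrole-2,3-dione to an imidoylketene.

Which bonds break? N6-C9 breaks, and C9-C3 breaks. These are the two ring bonds at C9. With both of them gone, the ring is open, and C9 departs with O2 as `[C-]#[O+]`. No new connection between atoms forms anywhere in the step: each remaining change is a change of bond order between atoms that are already joined.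

What becomes of the bonds that stay? N6-C1 rises to a double bond, and C7-C1 drops to a single bond. The double bond of the ring has thus moved from C7 and C1 to C1 and N6, as an imine unit. C3-C7 rises to a double bond, and C3 keeps its oxygen, which gives the ketene unit of the open chain. In the departing molecule, C9-O2 rises to a triple bond, drawn with a formal negative charge on C9 and a formal positive charge on O2. The larger product is `C[C:7](/[C:1](c1ccc(C#N)cc1)=[N:6]/C)=[C:3]=O`.

What do the reacting atoms carry? C7 bears a methyl group. C1 bears a phenyl ring, and this ring has a cyano group para to C1. N6 bears a methyl group. C3 and C9 carry their oxygens and nothing else beyond their ring neighbours, and none of the five ring atoms bears a hydrogen. The methyl groups and the cyanophenyl group all stay on their atoms in the open-chain product.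

Where on the path does the saddle point of this step lie, and where does that place it among steps of its class?

A bond's progress is the share made of its change in Wiberg bond order from end to end of the path; the energies, electronic, in the gas phase, at B3LYP-D3(BJ)/def2-SVP, count from the minimum at the reactant end of the path. 50.0 kcal/mol is the barrier, +40.8 kcal/mol the reaction energy. At the saddle point N6-C9 measures 2.11 Å (bond order 0.30) and C9-C3 measures 2.27 Å (bond order 0.24).

At the saddle point the two breaking bonds have come 74% of their way on the mean; its class, 128 steps computed alike, has a median of 74%, with eight of ten from 72% to 77%: this step lies inside that span. Up to a reaction energy of +37.8 kcal/mol, their median, these steps make up the less uphill half, with saddle points at a median of 73%; the other half at 75%: in this class the bonds have come less far at the saddle points of the less uphill steps; this step is of the more uphill half. Beside two other classes computed alike, from the most downhill on, each with its median reaction energy and the median of how far the bonds have come at its saddle points: 57 steps of the kind a 1,3-dipolar cycloaddition of an azomethine imine to an alkyne: -58.7 kcal/mol, 24%; 210 steps of the kind an electrocyclic ring opening of a cyclobutene: -9.5 kcal/mol, 45%; this step's own class, 128 steps: +37.8 kcal/mol, 74%. Eight of ten or more of the steps of this step's class keep within 3 points of its median; allow for as much on a next step of the class; less far the less uphill that next step is. This step's reaction energy is better taken from ωB97M-V/def2-TZVP, which on the same geometries gives +31.5 kcal/mol. At ωB97M-V/def2-TZVP the median reaction energy for this step's class would be about +29 kcal/mol in place of +37.8 kcal/mol.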